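Question: which bonds change in the step `[N-:2]=[N+:7]=[O:9].CCO[C:8](C)=[CH2:1]>>CCO[C@@:8]1(C)[N:2]=[N:7][O:9][CH2:1]1`, and how does the calculation place this step in its class?

In the alkene `CCO[C:8](C)=[CH2:1]`, C8 bears an ethoxy group and a methyl group, while C1 is a methylene end with two hydrogens. The step drawn here, read from left to right, is a 1,3-dipolar cycloaddition of nitrous oxide to an alkene. The other partner, `[N-:2]=[N+:7]=[O:9]`, is a chain of three atoms: terminal N2 with a negative formal charge, central N7 with a positive one, and terminal O9, with a double bond on each side of N7. The product `CCO[C@@:8]1(C)[N:2]=[N:7][O:9][CH2:1]1` is a five-membered ring of C8, N2, N7, O9 and C1. Two bonds form: O9-C1 and N2-C8. No bond is lost outright: C1-C8 drops to a single bond, and O9-N7 drops to a single bond. Both formal charges are gone from N2 and N7. C8 becomes a stereocentre, drawn in one configuration.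

Electronic energies in the gas phase are used throughout; both levels are run on one set of geometries, from B3LYP-D3(BJ)/def2-SVP; a reaction energy is the difference between the separate, relaxed molecules of the two sides. At B3LYP/def2-SVP this step's reaction energy is 1.0 kcal/mol; at B3LYP-D3(BJ)/def2-SVP it is -3.8 kcal/mol; the shift is -4.8 kcal/mol; so the reaction energy changes sign with the level. Within the class, over 284 counted steps, shifts run from -6.1 kcal/mol to -4.0 kcal/mol in eight cases of ten, with a median of -5.0 kcal/mol; this step, one of those counted, lies inside that span. As to a further step of the class, the class's rule gives that step's reaction energy at B3LYP-D3(BJ)/def2-SVP as the one at B3LYP/def2-SVP less 5.0 kcal/mol, usually to within 1.1 kcal/mol (how far that span reaches from its median); the margin tells how well the one level can stand in for the other in this class, not how accurate either is. Applied to this step, the rule turns 1.0 kcal/mol into -4.0 kcal/mol (less 5.0 kcal/mol), where B3LYP-D3(BJ)/def2-SVP gives -3.8 kcal/mol, 0.2 kcal/mol away, inside the margin; taken over unchanged, the value at B3LYP/def2-SVP would lie 4.8 kcal/mol from the one at B3LYP-D3(BJ)/def2-SVP.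

How often such an estimate holds was counted on some computed cases of the class; for further cases it may hold less often.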